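I begin with what the forecaster had. The forecaster saw the structures, the bonds that change, the level and the medium. It saw no number of the calculation. I write the step down as it saw it: `C[S:5]Cc1c(F)c(F)c(F)c(F)c1F.CC(=O)[CH2:3][Br:7]>>CC(=O)[CH2:3][S@+:5](C)Cc1c(F)c(F)c(F)c(F)c1F.[Br-:7]`. The step drawn here, read from left to right, is a bimolecular alkylation of a sulfide by an alkyl halide to a sulfonium salt. Partner A is `C[S:5]Cc1c(F)c(F)c(F)c(F)c1F`, which bears S5, and partner B is `CC(=O)[CH2:3][Br:7]`, which bears C3 and Br7.

I read the drawing. S5 carries a methyl group and a benzylic methylene. That methylene is joined to a six-membered ring with five fluorine atoms. In partner B, C3 is a methylene carbon joined to the carbonyl carbon and to Br7. S5-C3 forms. C3-Br7 breaks. The left side is neutral. The right side holds a cation at S5 and a bromide anion.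

Now the forecaster's line of thought. The forecaster reasoned that the five fluorine atoms would drain electron density from S5. It thought this would make the sulfide a weaker nucleophile and would raise the barrier. The forecaster argued that the carbonyl group next to C3 should activate that carbon toward backside attack. It reasoned that a methylene carbon should be easy to reach and that bromide should leave readily. The forecaster inferred a single value for the barrier from these opposing effects.

The geometry came next. The forecaster pictured C3-Br7 stretched beyond its normal length. It expected S5-C3 to stay clearly longer than a formed bond. It assigned a value to each distance. It expected the two distances to be comparably extended. The forecaster concluded that bond breaking should be roughly balanced with bond forming, and that the transition state should be central.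

I turn to the calculation. One thing about the transition state: it has a single imaginary frequency of 386i cm-1. The path runs in one stage. The frontier orbitals come before the energies. The gap from the HOMO of partner B to the LUMO of partner A at B3LYP-D3(BJ)/ma-def2-SVP (with p functions on hydrogen), 6.1 eV, is larger than the gap from the HOMO of partner A to the LUMO of partner B at B3LYP-D3(BJ)/ma-def2-SVP (with p functions on hydrogen), 4.6 eV.

How high is the climb? Energies are given in enthalpy at ωB97M-V/def2-TZVP//B3LYP-D3(BJ)/ma-def2-SVP (with p functions on hydrogen) in a conductor-like polarizable continuum model of acetonitrile, unless something else is named, and a barrier is counted from the separated molecules; the geometries were optimised in that medium too. I write down a 17.6 kcal/mol barrier in enthalpy above the separated molecules at ωB97M-V/def2-TZVP//B3LYP-D3(BJ)/ma-def2-SVP (with p functions on hydrogen) in a conductor-like polarizable continuum model of acetonitrile. The blind forecast of 22.0 kcal/mol for the barrier in enthalpy above the separated molecules at ωB97M-V/def2-TZVP//B3LYP-D3(BJ)/ma-def2-SVP (with p functions on hydrogen) in a conductor-like polarizable continuum model of acetonitrile lies 4.4 kcal/mol over the calculated value. For the step as a whole I note a reaction energy in enthalpy between the separate, relaxed molecules of the two sides at ωB97M-V/def2-TZVP//B3LYP-D3(BJ)/ma-def2-SVP (with p functions on hydrogen) in a conductor-like polarizable continuum model of acetonitrile that comes to -2.6 kcal/mol.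

I move on to the distances. Where does S5-C3 stand? The path ends with S5-C3 at 1.82 Å at the product end of the path, and the transition state holds S5-C3 at 2.40 Å at the transition state. The forecast of 2.35 Å for S5-C3 is 0.05 Å shorter than the calculated value and counts as a hit.

What about C3-Br7? The path opens with C3-Br7 at 1.98 Å at the reactant end of the path, and the transition state holds C3-Br7 at 2.55 Å at the transition state. The forecast of 2.45 Å for C3-Br7 is 0.10 Å shorter than the calculated value and counts as a hit.

One question remains: how far have the two bonds come? By bond order is meant the Wiberg bond order in the IAO basis, by charge the IAO charge, at B3LYP-D3(BJ)/ma-def2-SVP (with p functions on hydrogen). The optimised structure has a bond order of 0.43 for S5-C3 at the transition state and a bond order of 0.40 for C3-Br7. S5-C3 has made 44% of its change in bond order. C3-Br7 has made 60% of its change in bond order. I also want the charge. Partner A has given up 0.43 e of charge at the transition state, and partner B has taken up 0.43 e of charge at the transition state. Br7 carries -0.08 e on Br7 at the reactant end of the path and -0.59 e on Br7 at the transition state. I take the mean of the two bonds. The two forming and breaking bonds have made 52% of their change in bond order on average. The blind forecast that the transition state would be central holds: this is a central transition state.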